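Frontier orbital energies are my way into this reaction: `CS(=O)(=O)[N:4]=[N+:2]=[N-:5].CCO[CH:6]=[CH2:3]>>CCO[C@@H:6]1[N:5]=[N:2][N:4](S(C)(=O)=O)[CH2:3]1`. Partner A is `CS(=O)(=O)[N:4]=[N+:2]=[N-:5]`, which bears N2, N4 and N5, and partner B is `[CH2:3]=[CH:6]OCC`, which bears C3 and C6. As drawn, from left to right, this step is a 1,3-dipolar cycloaddition of an azide to an alkene. The calculation places the HOMO of partner A at -8.3 eV at B3LYP-D3(BJ)/def2-SVP and the LUMO of partner A at -2.1 eV at B3LYP-D3(BJ)/def2-SVP. Partner B brings the HOMO of partner B at -6.1 eV at B3LYP-D3(BJ)/def2-SVP and the LUMO of partner B at 0.8 eV at B3LYP-D3(BJ)/def2-SVP. Which filled orbital faces the closer empty one? The gap from the HOMO of partner A to the LUMO of partner B at B3LYP-D3(BJ)/def2-SVP, 9.0 eV, is larger than the gap from the HOMO of partner B to the LUMO of partner A at B3LYP-D3(BJ)/def2-SVP, 4.0 eV.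

Now the drawing. N4 carries the methylsulfonyl group and is joined to N2, which is joined to the end nitrogen N5. On the alkene, C6 carries the ethoxy group and C3 is a methylene end. Two bonds must form, N4-C3 and N5-C6, and they close a five-membered ring of N4, N2, N5, C6 and C3. In that ring C3-C6 drops to a single bond, and so does N4-N2. How far has each new bond come at the saddle point? Has one got further than the other? Where does that point lie between the two ends of the path?

The saddle point, which has a single imaginary frequency of 403i cm-1, holds the reacting atoms in a ring of five atoms, with 2.11 Å for N4-C3 and 2.23 Å for N5-C6 at the transition state. For the progress of the bonds, by bond order is meant the Wiberg bond order in the IAO basis, by charge the IAO charge, at B3LYP-D3(BJ)/def2-SVP. The new bonds stand at a bond order of 0.35 for N4-C3 at the transition state and a bond order of 0.32 for N5-C6. The old multiple bonds in the same structure show a bond order of 1.33 for N4-N2 and a bond order of 1.48 for C3-C6. At the transition state, N4-C3 and N5-C6 are about equally far along. The two forming bonds have made 35% of their change in bond order on average at the transition state, and this is an early transition state. Over the whole path, along the path the bonds change in one stage.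

Which way has charge moved by this point? Partner B has given up 0.18 e of charge at the transition state, and partner A has taken up 0.18 e of charge at the transition state.

How high is the climb to this structure? Here the level is ωB97M-V/def2-TZVP//B3LYP-D3(BJ)/def2-SVP in the gas phase, energies are told in free energy (low modes after Grimme, 1 atm) and a barrier is measured from the separated molecules, save where something else is named. The calculation gives a barrier of 38.1 kcal/mol at ωB97M-V/def2-TZVP//B3LYP-D3(BJ)/def2-SVP in the gas phase, in free energy (low modes after Grimme, 1 atm), above the separated molecules. What does it take to bend each partner into shape? The electronic distortion energy of partner A at B3LYP-D3(BJ)/def2-SVP in the gas phase, 27.8 kcal/mol, is larger than that of partner B, 9.2 kcal/mol. The attraction between them comes as an electronic interaction energy of -19.7 kcal/mol between the two distorted partners at the transition state at B3LYP-D3(BJ)/def2-SVP in the gas phase. Where does the step end? It closes with a -9.0 kcal/mol reaction energy at ωB97M-V/def2-TZVP//B3LYP-D3(BJ)/def2-SVP in the gas phase, in free energy (low modes after Grimme, 1 atm), between the separate, relaxed molecules of the two sides.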